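`C[B:7](C)[C@H:5]1[CH:4]=[CH:2][CH:1]=[C:8]1CC#N`

I start with what is drawn. C5 is the one saturated carbon of the five-membered ring, and it carries the dimethylboryl group. One neighbour, C8, carries the cyanomethyl group. The other neighbour, C4, carries only a hydrogen. Here is the step: `C[B:7](C)[C@H:5]1[CH:4]=[CH:2][CH:1]=[C:8]1CC#N>>C[B:7](C)[C@@H:4]1[CH:5]=[C:8](CC#N)[CH:1]=[CH:2]1`. B7-C5 breaks and B7-C4 forms. C5-C8 rises to a double bond, and so does C2-C1. C4-C2 drops to a single bond, and so does C1-C8.

The step drawn here, read from left to right, is a [1,5]-sigmatropic shift of a boryl group around a cyclopentadiene ring.

What would someone expect from the structures alone? The forecaster reasoned that the empty p orbital on boron could overlap with the ring. The forecaster pictured boron bound to C5 and C4 at once. The forecaster thought that stretching the polarised carbon-boron bond should cost little. It expected a low barrier.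

Next, the ends of the path. C8 is a terminal diene carbon in the reactant and an internal one in the product. The forecaster reasoned that an alkyl group should marginally prefer the terminal position. It reasoned that conjugation of the carbon-boron bond toward the substituted end should slightly favour the reactant. The forecaster judged that the remote cyano group should barely discriminate. It expected a nearly thermoneutral step, very slightly uphill.

Now I go to the calculation. What follows is electronic energy at ωB97M-V/def2-TZVP on geometries from B3LYP-D3(BJ)/def2-SVP in the gas phase wherever nothing else is named, with each barrier counted from the reactant at its lowest located minimum. The saddle point comes out with a 5.1 kcal/mol barrier in electronic energy above the reactant at its lowest located minimum at ωB97M-V/def2-TZVP//B3LYP-D3(BJ)/def2-SVP in the gas phase. The blind forecast of 12.0 kcal/mol for the barrier in electronic energy above the reactant at its lowest located minimum at ωB97M-V/def2-TZVP//B3LYP-D3(BJ)/def2-SVP in the gas phase lies 6.9 kcal/mol over the calculated value.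

I keep that saddle point and change the kind of energy, one term at a time. Zero-point energy is the vibrational energy that a molecule keeps even in its lowest state. With it included, I have a 4.9 kcal/mol barrier in electronic energy with zero-point energy above the reactant at its lowest located minimum at ωB97M-V/def2-TZVP//B3LYP-D3(BJ)/def2-SVP in the gas phase. Enthalpy gives a 4.5 kcal/mol barrier in enthalpy above the reactant at its lowest located minimum at ωB97M-V/def2-TZVP//B3LYP-D3(BJ)/def2-SVP in the gas phase. The harmonic treatment gives a 5.4 kcal/mol barrier in free energy (harmonic, 1 atm) above the reactant at its lowest located minimum at ωB97M-V/def2-TZVP//B3LYP-D3(BJ)/def2-SVP in the gas phase. Taking the low modes after Grimme, I get a 5.4 kcal/mol barrier in free energy (low modes after Grimme, 1 atm) above the reactant at its lowest located minimum at ωB97M-V/def2-TZVP//B3LYP-D3(BJ)/def2-SVP in the gas phase. Then I change the standard state. The harmonic route now gives a 5.4 kcal/mol barrier in free energy (harmonic, 1 M) above the reactant at its lowest located minimum at ωB97M-V/def2-TZVP//B3LYP-D3(BJ)/def2-SVP in the gas phase. The Grimme route gives a 5.4 kcal/mol barrier in free energy (low modes after Grimme, 1 M) above the reactant at its lowest located minimum at ωB97M-V/def2-TZVP//B3LYP-D3(BJ)/def2-SVP in the gas phase.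

Next I hold the geometries fixed and change the level. On the geometries optimised at B3LYP-D3(BJ)/def2-SVP, the saddle point's and those of the minima on both sides, the barrier in electronic energy above the reactant at its lowest located minimum in the gas phase comes to 5.6 kcal/mol at B3LYP-D3(BJ)/def2-SVP, 5.3 kcal/mol at B3LYP/6-31G(d), 6.4 kcal/mol at B3LYP-D3(BJ)/def2-TZVP and 5.1 kcal/mol at ωB97M-V/def2-TZVP. I take the shifts one at a time. Going from B3LYP-D3(BJ)/def2-SVP to B3LYP/6-31G(d)//B3LYP-D3(BJ)/def2-SVP, in electronic energy in the gas phase, moves the barrier, counted from the reactant at its lowest located minimum, by 0.3 kcal/mol, which counts as about the same. Going from B3LYP-D3(BJ)/def2-SVP to B3LYP-D3(BJ)/def2-TZVP//B3LYP-D3(BJ)/def2-SVP, in electronic energy in the gas phase, moves the barrier, counted from the reactant at its lowest located minimum, by 0.8 kcal/mol, which counts as about the same.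

Last, I ask where the step leads. The path ends at a 1.6 kcal/mol reaction energy in electronic energy between the minima at the two ends of the path at ωB97M-V/def2-TZVP//B3LYP-D3(BJ)/def2-SVP in the gas phase. The geometry's own level gives a 2.1 kcal/mol reaction energy in electronic energy between the minima at the two ends of the path at B3LYP-D3(BJ)/def2-SVP in the gas phase. The relaxed molecules give a 1.6 kcal/mol reaction energy in electronic energy between the separate, relaxed molecules of the two sides at ωB97M-V/def2-TZVP//B3LYP-D3(BJ)/def2-SVP in the gas phase. The blind forecast of 1.0 kcal/mol for the reaction energy in electronic energy between the separate, relaxed molecules of the two sides at ωB97M-V/def2-TZVP//B3LYP-D3(BJ)/def2-SVP in the gas phase lies 0.6 kcal/mol under the calculated value and counts as a hit.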